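`Fc1cc(F)cc([CH2:7][OH:5])c1.C[N:1]=[CH2:6]>>Fc1cc(F)cc([CH:7]=[O:5])c1.C[NH:1][CH3:6]`

`C1CC1[CH2:7][OH:5].C[N:1]=[CH2:6]>>C1CC1[CH:7]=[O:5].C[NH:1][CH3:6]`

Each of the two reactions drawn here, read from left to right, is an uncatalysed transfer of two hydrogens from an alcohol to an imine.

One change separates the two drawings: the group on C7, a 3,5-difluorophenyl group in the 3,5-difluorophenyl member and a cyclopropyl group in the cyclopropyl member. The 3,5-difluorophenyl group is a benzene ring with a fluorine on each of its two meta positions. The cyclopropyl group is a three-membered carbon ring. Note for later: in both members the group is bonded directly to C7, an atom that loses a bond in the reaction, so the change sits right on a reacting atom. Everything else is common to the two. Each alcohol is a primary one: C7 carries O5, H7 and one further hydrogen, and O5 carries H5. The imine is the same molecule in both: N1 bears a methyl group and is double-bonded to C6, a methylene end. Same bond changes in both members: H7-C6 and H5-N1 form, H7-C7 and O5-H5 break. C7-O5 rises to a double bond and C6-N1 drops to a single bond. Products: an aldehyde, 3,5-difluorobenzaldehyde for the 3,5-difluorophenyl member and cyclopropanecarbaldehyde for the cyclopropyl member, plus dimethylamine in both, where C6 has become a methyl group on N1.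

The two barriers have the same kind of zero: the separated molecules; the kind of energy and the medium stay the same throughout: electronic energy, in the gas phase; gaps of 1.0 kcal/mol or less are left uncalled; no structure is optimised anew for either level: the geometries are those of B3LYP-D3(BJ)/def2-SVP.

At B3LYP/def2-SVP the calculation gives 20.7 kcal/mol for the 3,5-difluorophenyl member and 23.1 kcal/mol for the cyclopropyl member, a gap of 2.4 kcal/mol with the 3,5-difluorophenyl member as the lower.

The barriers at B3LYP-D3(BJ)/def2-SVP are 15.4 kcal/mol for the 3,5-difluorophenyl member and 18.5 kcal/mol for the cyclopropyl member, a gap of 3.1 kcal/mol with the 3,5-difluorophenyl member as the lower.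

The 3,5-difluorophenyl member's barrier moves by -5.3 kcal/mol from B3LYP/def2-SVP to B3LYP-D3(BJ)/def2-SVP, the cyclopropyl member's by -4.6 kcal/mol; the cyclopropyl member's barrier less the 3,5-difluorophenyl member's makes a gap of +2.4 kcal/mol before the change and of +3.1 kcal/mol after, a move of 0.7 kcal/mol.

Among 192 counted pairs that 189 reactions of the class form, a gap moves by 0.3 kcal/mol in the median where a barrier moves by 6.5 kcal/mol (sizes alone), and by 0.9 kcal/mol or less in eight pairs of ten; where the gap is called at B3LYP/def2-SVP, in 99 pairs, the order holds at B3LYP-D3(BJ)/def2-SVP in 89, turns in none and is too close to call in 10; the class's count takes in this pair too.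

As for a further pair of this class, take the gap at B3LYP/def2-SVP as the estimate of the gap at B3LYP-D3(BJ)/def2-SVP, usually to within 0.9 kcal/mol; a barrier by itself moves by 6.5 kcal/mol in the median, at least twice as far as a gap (0.3 kcal/mol); the 0.9 kcal/mol comes from the spread of the gaps' moves and says nothing of the error of either level.

With 0.7 kcal/mol, the move of this pair's gap lies within the allowance of 0.9 kcal/mol; the 3,5-difluorophenyl member has the lower barrier at B3LYP/def2-SVP and at B3LYP-D3(BJ)/def2-SVP alike: the order holds.

How often such an estimate holds was counted on some computed cases of the class; for further cases it may hold less often.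

With the geometries unchanged, a better level, ωB97M-V/def2-TZVP, gives barriers of 26.2 kcal/mol for the 3,5-difluorophenyl member and 29.1 kcal/mol for the cyclopropyl member.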